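What sits on and next to the reacting atoms in `C[C:5]1=[CH:8]CCCC1=O.FC(F)(F)[C:1](=[O:6])[O:3][OH:2]>>C[C@@:5]12C(=O)CCC[C@@H:8]1[O:2]2.FC(F)(F)[C:1]([OH:6])=[O:3]`?

The step drawn here, read from left to right, is an epoxidation of an alkene by a peracid (the Prilezhaev reaction).

What does the alkene partner carry? `C[C:5]1=[CH:8]CCCC1=O` is a ketone in a six-membered ring, with a methyl group as its one substituent. Its double bond is C5-C8. C5 carries the methyl group and is bonded directly to the ketone carbon, while C8 carries one hydrogen and is bonded to a ring methylene.

What does the peracid bring to the step? In `[O:6]=[C:1]([O:3][OH:2])C(F)(F)F`, a trifluoromethyl group stands on C1, which is doubly bonded to O6 and singly bonded to O3. O3 is joined to O2 by the peroxide bond, and O2 carries H2.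

Which molecules stand on the product side? `C[C@:5]12[O:2][C@H:8]1CCCC2=O` is the epoxide, a three-membered ring of one oxygen and two carbons, fused to the six-membered ketone ring. Its ring oxygen is O2, and C5 and C8 are its ring carbons. `[O:3]=[C:1]([OH:6])C(F)(F)F` is trifluoroacetic acid, with the former H2 on O6 and O3 as the carbonyl oxygen on C1.

Which bonds are new and which are gone? C5-O2, C8-O2 and H2-O6 are new, and O2-O3 and O2-H2 are gone. O2 passes from O3 to the two alkene carbons, and H2 passes from O2 to O6. C5-C8 drops to a single bond, C1-O6 drops to a single bond, and O3-C1 rises to a double bond.

What stands at the reacting carbons on the product side? C5 bears the methyl group, the ketone carbon, C8 and O2. C8 bears its hydrogen, the ring methylene, C5 and O2. Both are drawn with a defined configuration.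

The energies are electronic, in the gas phase; both levels are run on one set of geometries, from B3LYP-D3(BJ)/def2-SVP; a reaction energy is the difference between the separate, relaxed molecules of the two sides.

The reaction energy of this step is -49.6 kcal/mol at B3LYP-D3(BJ)/def2-SVP, -46.2 kcal/mol at B3LYP-D3(BJ)/def2-TZVP; the shift is +3.4 kcal/mol.

Within the class, over 503 counted steps, the median shift is +2.8 kcal/mol, with eight of ten between +2.3 kcal/mol and +3.4 kcal/mol; among those counted, this step lies at the upper end of that span.

Given a further step of the class, add 2.8 kcal/mol to the value at B3LYP-D3(BJ)/def2-SVP, and the result estimates that step's reaction energy at B3LYP-D3(BJ)/def2-TZVP; 0.6 kcal/mol is the margin, as far as that span reaches from the median; what the margin covers is the shift's spread among the counted steps, not the error of either level.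

On this step: -49.6 kcal/mol plus 2.8 kcal/mol gives -46.8 kcal/mol, against -46.2 kcal/mol at B3LYP-D3(BJ)/def2-TZVP, 0.6 kcal/mol away, inside the margin.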